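`O=[C:1]1[CH2:2][C@@H:8](c2ccccc2F)[CH2:9]1`

The bonds to look at are C2-C8 and C9-C1 in `O=[C:1]1[CH2:2][C@@H:8](c2ccccc2F)[CH2:9]1>>O=[C:1]=[CH2:2].Fc1ccccc1[CH:8]=[CH2:9]`. The step drawn here, read from left to right, is a [2+2] cycloreversion of a cyclobutanone to a ketene and an alkene. The left side is one molecule, a four-membered ring ketone with a fluorophenyl group on the ring carbon opposite the carbonyl carbon. The ring runs C1, C2, C8, C9 and back to C1. C1 is the carbonyl carbon and holds its oxygen by a double bond. C2 and C9 are methylene groups, one on each side of C1. C8 stands between them and carries one hydrogen and the aryl group, whose fluorine sits on the ring carbon next to the point of attachment. C8 is drawn with a stereo mark, but it is not a stereocentre, as only the labels tell C2 from C9. The right side has two separate molecules. One is ketene itself, a chain of oxygen, C1 and C2, with a methylene end at C2. The other is a fluorostyrene, with the aryl group and one hydrogen on C8 and a methylene end at C9. It has no stereocentre. C2-C8 breaks and C9-C1 breaks, each a single bond of the ring. On the product side, C2-C1 rises to a double bond, and C8-C9 rises to a double bond. The geometries come from B3LYP-D3(BJ)/def2-SVP and stay the same at both levels; all energies are electronic energies in the gas phase; a reaction energy is the difference between the separate, relaxed molecules of the two sides. At B3LYP-D3(BJ)/def2-SVP this step's reaction energy is 25.0 kcal/mol; at B3LYP-D3(BJ)/def2-TZVP it is 18.3 kcal/mol; the shift is -6.7 kcal/mol. Among the 53 steps counted for this class, the median shift is -6.6 kcal/mol, with eight of ten between -7.3 kcal/mol and -6.1 kcal/mol; this step is among those counted and lies inside that span. For a further step of this class, the class's rule gives its reaction energy at B3LYP-D3(BJ)/def2-TZVP as the one at B3LYP-D3(BJ)/def2-SVP less 6.6 kcal/mol; the margin is 0.7 kcal/mol, that span's farthest reach from its median; what the margin covers is the shift's spread among the counted steps, not the error of either level. For this step the rule yields 25.0 kcal/mol less 6.6 kcal/mol, that is 18.4 kcal/mol; the value computed at B3LYP-D3(BJ)/def2-TZVP is 18.3 kcal/mol, 0.1 kcal/mol away, inside the margin. This step's reaction energy is better taken from ωB97M-V/def2-TZVP, which on the same geometries gives +25.5 kcal/mol.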